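`[CH:4]#[N+:7][CH2-:8].C[C:6](C)=[CH:5]C(F)(F)F`

One group separates these two reactions: the substituent on C5 of the alkene partner is trifluoromethyl in `C[C:6](C)=[CH:5]C(F)(F)F` and isobutyl in `CC(C)C[CH:5]=[C:6](C)C`. Everything else stays fixed: C6 carries two methyl groups in both alkenes, and the other partner is `[CH:4]#[N+:7][CH2-:8]` in both. Drawn out with labels, the trifluoromethyl member runs `[CH:4]#[N+:7][CH2-:8].C[C:6](C)=[CH:5]C(F)(F)F>>C[C:6]1(C)[CH2:8][N:7]=[CH:4][C@H:5]1C(F)(F)F`, and the isobutyl member runs `[CH:4]#[N+:7][CH2-:8].CC(C)C[CH:5]=[C:6](C)C>>CC(C)C[C@H:5]1[CH:4]=[N:7][CH2:8][C:6]1(C)C`. Both products hold a five-membered ring.

The varied group sits directly on a reacting atom: C5 gains a bond to C4, and C4-C5 forms. Its neighbour C6 gains a bond to C8, and C8-C6 forms in the same step. The group on C5 stands one atom away from C6. Three things are open. How high is the barrier in each member? How far has each new bond come at the saddle point, and does the bond at C5 differ from the bond at C6? What charge sits on the reacting carbons once the group on C5 is exchanged?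

The barrier comes first. Energies are given in electronic energy at ωB97M-V/def2-TZVP//B3LYP-D3(BJ)/def2-SVP in the gas phase and a barrier is counted from the separated molecules, unless something else is named. With that convention, going from the trifluoromethyl member to the isobutyl member raises the barrier in electronic energy above the separated molecules at ωB97M-V/def2-TZVP//B3LYP-D3(BJ)/def2-SVP in the gas phase by 4.2 kcal/mol, from 7.8 kcal/mol to 12.0 kcal/mol.

Now to each member's transition state. Charges are IAO charges and bond orders are Wiberg bond orders in the IAO basis, at B3LYP-D3(BJ)/def2-SVP. The bond to ask about is C4-C5, at the atom that was changed, and beside it C8-C6. Which of the two has come further in each member? C8-C6 and C4-C5 are about equally far along at the transition state of the trifluoromethyl member, and at the transition state of the isobutyl member, C4-C5 and C8-C6 are about equally far along. Along the path, the transition state is early in both members. Set side by side, the two members are about the same in the mean share of their change in bond order that the two forming bonds have made, the charge on C8 and the synchronicity, all at the transition state.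

The charges come next, beginning at the carbon that bears the varied group. What charge does C5 hold in each member? The charge on C5 at the transition state of the isobutyl member, -0.14 e, is more positive than that at the transition state of the trifluoromethyl member, -0.23 e. At the partner atom of C5 in the new bond, the charge on C4 at the transition state of the trifluoromethyl member, -0.09 e, is more positive than that at the transition state of the isobutyl member, -0.12 e. On the neighbouring alkene carbon, the charge on C6 at the transition state of the isobutyl member, -0.01 e, is more negative than that at the transition state of the trifluoromethyl member, 0.02 e.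

Where the step ends is the remaining question: the products are `C[C:6]1(C)[CH2:8][N:7]=[CH:4][C@H:5]1C(F)(F)F` and `CC(C)C[C@H:5]1[CH:4]=[N:7][CH2:8][C:6]1(C)C`, each drawn with C6 bonded to C8 and C5 bonded to C4. The reaction energy in electronic energy between the separate, relaxed molecules of the two sides at ωB97M-V/def2-TZVP//B3LYP-D3(BJ)/def2-SVP in the gas phase for the trifluoromethyl member, -74.9 kcal/mol, is lower than that for the isobutyl member, -73.5 kcal/mol.

How far does the difference in barrier hang on the level of theory? The barrier in electronic energy above the separated molecules at B3LYP-D3(BJ)/def2-SVP in the gas phase for the trifluoromethyl member, 4.3 kcal/mol, is lower than that for the isobutyl member, 9.3 kcal/mol.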